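Start with what is drawn. The nucleophile `CC(C)(C)[O-:1]` carries its negative charge on O1, an oxygen bound to a carbon with three methyl groups. The partner `C=C[C@@H]1[CH2:8][O:7]1` is a three-membered ring of two carbons and the oxygen O7. One ring carbon, C8, is a plain methylene group, and the other carries a vinyl group and is the stereocentre. In the step written as `CC(C)(C)[O-:1].C=C[C@@H]1[CH2:8][O:7]1>>C=C[C@H]([CH2:8][O:1]C(C)(C)C)[O-:7]`, O1-C8 forms and C8-O7 breaks, which leaves the negative charge on O7 in `C=C[C@@H]([O-:7])[CH2:8][O:1]C(C)(C)C`. The carbon with the vinyl group keeps all its bonds.

How high should the climb be? The forecaster reasoned that the three methyl groups around O1 would hamper the approach to C8, since O1 should come in roughly opposite to the departing O7. It also thought that a polar medium would steady the free alkoxide and so would add to the barrier. For the energy of the whole step, the forecaster expected the opening of the small ring to push the reaction forward. It reasoned further that the charge would be somewhat better placed on a secondary oxygen next to a vinyl group than on the tertiary one.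

Before any figure, the convention: energies are given in electronic energy at ωB97M-V/def2-TZVP//B3LYP-D3(BJ)/ma-def2-SVP (with p functions on hydrogen) in a conductor-like polarizable continuum model of methanol, unless something else is named, and a barrier is counted from the separated molecules; the geometries were optimised in that medium too. For this saddle point the calculation gives a barrier in electronic energy above the separated molecules at ωB97M-V/def2-TZVP//B3LYP-D3(BJ)/ma-def2-SVP (with p functions on hydrogen) in a conductor-like polarizable continuum model of methanol that comes to 11.9 kcal/mol. On the height of the climb, the blind forecast of 18.0 kcal/mol for the barrier in electronic energy above the separated molecules at ωB97M-V/def2-TZVP//B3LYP-D3(BJ)/ma-def2-SVP (with p functions on hydrogen) in a conductor-like polarizable continuum model of methanol lies 6.1 kcal/mol over the calculated value. The two sides of the equation are separated by a reaction energy in electronic energy between the separate, relaxed molecules of the two sides at ωB97M-V/def2-TZVP//B3LYP-D3(BJ)/ma-def2-SVP (with p functions on hydrogen) in a conductor-like polarizable continuum model of methanol that comes to -28.4 kcal/mol. The blind forecast of -15.0 kcal/mol for the reaction energy in electronic energy between the separate, relaxed molecules of the two sides at ωB97M-V/def2-TZVP//B3LYP-D3(BJ)/ma-def2-SVP (with p functions on hydrogen) in a conductor-like polarizable continuum model of methanol lies 13.4 kcal/mol over the calculated value.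

That single barrier is one of several figures for the same saddle point. With the geometries kept fixed and only the method changed, the barrier in electronic energy above the separated molecules in a conductor-like polarizable continuum model of methanol, always with the saddle point and the minima on both sides as optimised at B3LYP-D3(BJ)/ma-def2-SVP (with p functions on hydrogen), comes to 11.4 kcal/mol at B3LYP-D3(BJ)/ma-def2-SVP (with p functions on hydrogen), 9.4 kcal/mol at B3LYP-D3(BJ)/def2-TZVP, 15.3 kcal/mol at M06-2X/def2-TZVP, 12.8 kcal/mol at ωB97X-D/def2-TZVP and 11.9 kcal/mol at ωB97M-V/def2-TZVP. The surroundings are the other thing that can be varied here. For the medium of the geometries, going from the gas phase to a conductor-like polarizable continuum model of methanol at B3LYP-D3(BJ)/ma-def2-SVP (with p functions on hydrogen), both on the geometries optimised in a conductor-like polarizable continuum model of methanol, in electronic energy, raises the barrier, counted from the separated molecules, by 15.5 kcal/mol. In the same way, going from the gas phase to a conductor-like polarizable continuum model of dichloromethane at B3LYP-D3(BJ)/ma-def2-SVP (with p functions on hydrogen), both on the geometries optimised in a conductor-like polarizable continuum model of methanol, in electronic energy, raises the barrier, counted from the separated molecules, by 14.0 kcal/mol. Finally, going from the gas phase to a conductor-like polarizable continuum model of water at B3LYP-D3(BJ)/ma-def2-SVP (with p functions on hydrogen), both on the geometries optimised in a conductor-like polarizable continuum model of methanol, in electronic energy, raises the barrier, counted from the separated molecules, by 15.8 kcal/mol.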